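`CCC[CH2:8][OH:6].N#CC[N:3]=[CH2:7]`

What does swapping the cyclopropyl group on N3 for a cyanomethyl group do to the barrier of this hydrogen transfer?

Let us start from the drawings. The cyanomethyl member is `CCC[CH2:8][OH:6].N#CC[N:3]=[CH2:7]>>CCC[CH:8]=[O:6].N#CC[NH:3][CH3:7]`, and the cyclopropyl member is `CCC[CH2:8][OH:6].C1CC1[N:3]=[CH2:7]>>CCC[CH:8]=[O:6].C1CC1[NH:3][CH3:7]`. Both use the same alcohol, `CCC[CH2:8][OH:6]`, with H6 on O6, and with H8 and a propyl chain on C8. In each imine, C7 is a methylene end double-bonded to N3, and the changed group sits on N3 itself. In the cyanomethyl group a methylene stands between N3 and the cyano group. In the cyclopropyl group a ring carbon is bonded to N3. Reading the labels across the arrow, H8-C7 and H6-N3 form, H8-C8 and O6-H6 break, C8-O6 rises to a double bond and C7-N3 drops to a single bond.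

Before any number, here is how a blind forecaster reasoned. The forecaster pictured C7 taking up hydride and N3 taking up a proton. The forecaster judged the hydride transfer to be the more demanding part. It reasoned that the cyanomethyl group would pull electron density away from the imine and make C7 more electrophilic. It expected the cyclopropyl ring to donate electron density and leave the imine a poorer hydride acceptor. The forecaster assumed that the weaker basicity of N3 in the cyanomethyl imine would be a secondary effect. The forecaster concluded that the cyanomethyl member would have the lower barrier, and the forecaster guessed a size for that gap as well.

Here the level is ωB97M-V/def2-TZVP//B3LYP-D3(BJ)/def2-SVP in the gas phase, energies are told in electronic energy and a barrier is measured from the separated molecules, save where something else is named. Concerning the direction, the blind forecast that the cyanomethyl member would have the lower barrier holds: the barrier in electronic energy above the separated molecules at ωB97M-V/def2-TZVP//B3LYP-D3(BJ)/def2-SVP in the gas phase for the cyclopropyl member, 29.6 kcal/mol, is higher than that for the cyanomethyl member, 27.6 kcal/mol. The blind forecast of 2.0 kcal/mol for the gap by which the cyanomethyl member would lie below the other, both barriers taken in electronic energy above the separated molecules at ωB97M-V/def2-TZVP//B3LYP-D3(BJ)/def2-SVP in the gas phase, came out exactly right, which counts as a hit. In the calculation, the barrier in electronic energy above the separated molecules at ωB97M-V/def2-TZVP//B3LYP-D3(BJ)/def2-SVP in the gas phase of the cyanomethyl member lies 2.0 kcal/mol below that of the cyclopropyl member.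

Now look at each transition state. The changed group stands on N3. The bond to ask about is H6-N3. H6-N3 at the transition state of the cyclopropyl member, 1.16 Å, is shorter than that bond at the transition state of the cyanomethyl member, 1.22 Å. For the bond that H6 leaves, O6-H6 at the transition state of the cyanomethyl member, 1.25 Å, is shorter than that bond at the transition state of the cyclopropyl member, 1.33 Å.

Then come the two bonds around H8, and how far the four bonds have come. Bond orders are Wiberg bond orders in the IAO basis, at B3LYP-D3(BJ)/def2-SVP. The two members are about the same in the H8-C7 distance, the H8-C8 distance and the mean share of their change in bond order that the four forming and breaking bonds have made, all at the transition state. The transition state is central in both members.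

Within each member the bonds can be set against one another. At the transition state of the cyanomethyl member, H8-C8 and H8-C7 are about equally far along, and O6-H6 and H6-N3 are about equally far along at the transition state of the cyanomethyl member. At the transition state of the cyclopropyl member, O6-H6 and H6-N3 are about equally far along, and H8-C8 and H8-C7 are about equally far along at the transition state of the cyclopropyl member. At the transition state of the cyclopropyl member, H6-N3 is further along than H8-C7, and at the transition state of the cyclopropyl member, O6-H6 is further along than H8-C8. At the transition state of the cyclopropyl member, H8-C8 is less advanced than H6-N3, and at the transition state of the cyclopropyl member, H8-C7 is less advanced than O6-H6. On how evenly the bonds change, the cyanomethyl member has a synchronicity of 0.92 at the transition state of the cyanomethyl member, and the cyclopropyl member has a synchronicity of 0.87 at the transition state of the cyclopropyl member.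

Both members end in `CCCC=O`, beside `CNCC#N` for cyanomethyl and `CNC1CC1` for cyclopropyl. The reaction energy in electronic energy between the separate, relaxed molecules of the two sides at ωB97M-V/def2-TZVP//B3LYP-D3(BJ)/def2-SVP in the gas phase for the cyanomethyl member, -10.5 kcal/mol, is lower than that for the cyclopropyl member, -8.4 kcal/mol. A second pair of barriers completes the energies: the barrier in electronic energy above the separated molecules at B3LYP-D3(BJ)/def2-SVP in the gas phase for the cyclopropyl member, 19.2 kcal/mol, is higher than that for the cyanomethyl member, 17.2 kcal/mol.

Does the barrier go along with the O6-H6 distance at the transition state in this pair?

In this pair the lower barrier in electronic energy above the separated molecules at ωB97M-V/def2-TZVP//B3LYP-D3(BJ)/def2-SVP in the gas phase goes with the shorter O6-H6 distance at the transition state.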